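The ring of atoms in which the bonds change closes in this reaction: `FC(F)(F)c1ccc([N:5]=[N+:2]=[N-:3])cc1.C[C:1]#[CH:7]>>C[c:1]1[n:5](-c2ccc(C(F)(F)F)cc2)[n:2][n:3][cH:7]1`. The step drawn here, read from left to right, is a 1,3-dipolar cycloaddition of an azide to an alkyne. The left side holds two molecules. `[N-:3]=[N+:2]=[N:5]c1ccc(C(F)(F)F)cc1` is an aryl azide: a benzene ring with a trifluoromethyl group on one carbon and, on the carbon para to it, the chain of three nitrogens N5, N2 and N3. N5 is the nitrogen attached to the benzene ring, N2 is the central nitrogen with the formal positive charge, and N3 is the terminal nitrogen with the formal negative charge. `[CH:7]#[C:1]C` is propyne, whose triple bond C1-C7 has a methyl group at C1 and a hydrogen at C7. The right side holds a single molecule, `C[c:1]1[cH:7][n:3][n:2][n:5]1-c1ccc(C(F)(F)F)cc1`, a triazole with no formal charges as drawn. Its five ring atoms are the three nitrogens of the azide and the two alkyne carbons. Two bonds are new on the product side: N5-C1 forms between the aryl-bearing nitrogen and the methyl-bearing carbon, and N3-C7 forms between the terminal nitrogen and the hydrogen-bearing carbon. No connection between two atoms is gone from the drawing: C1-C7, a triple bond in propyne, stands as a ring bond of the triazole, and N5-N2 and N2-N3, drawn as double bonds in the azide, stand as ring bonds there too. The aryl group on N5 and the methyl group on C1 occupy neighbouring ring atoms of the triazole. In this class two molecules become one; geometries, harmonic frequencies and energies are all computed at B3LYP-D3(BJ)/def2-SVP in the gas phase; both reaction energies are differences between the separate, relaxed molecules of the two sides, product side less reactant side. The electronic reaction energy of this step, -68.9 kcal/mol, becomes -63.8 kcal/mol with zero-point energy: the correction amounts to +5.1 kcal/mol. Every vibration keeps some energy even at absolute zero, its zero-point energy; one molecule made from two has more vibrations than the two had together. Across all classes, over 22,029 computed steps in which two molecules become one (none larger than 28 non-hydrogen atoms), the median of the corrections is +4.5 kcal/mol and four in five fall between +3.4 kcal/mol and +5.6 kcal/mol; where no class is known, add 4.5 kcal/mol to the electronic reaction energy and keep a margin of 1.1 kcal/mol. That margin comes from the classes counted, most of them cycloadditions, and holds less often outside them. +4.9 kcal/mol is the median correction of 427 counted steps of this one class; four in five of them lie from +4.3 kcal/mol to +5.3 kcal/mol; the step told here stands inside that range. Knowing the class sharpens the estimate: add 4.9 kcal/mol to the electronic reaction energy of a further step to reach the one with zero-point energy, margin 0.6 kcal/mol, that range's farthest reach from its median; neither margin says how accurate a reaction energy is at this level: each measures the spread of the correction. On this step the coarser rule gives -64.4 kcal/mol against -63.8 kcal/mol computed: 0.6 kcal/mol apart, inside the coarser rule's margin of 1.1 kcal/mol. The class's rule on this step: -68.9 kcal/mol plus 4.9 kcal/mol gives -64.0 kcal/mol, 0.2 kcal/mol from the computed -63.8 kcal/mol, inside the class's margin of 0.6 kcal/mol; of the two the class's rule lands nearer.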